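The bonds to make and break are named by the labels of `C[CH:7](O)[C:5](N)(O)[CH:6]=O>>C/[C:7](O)=[C:5](/N)O.O=[CH2:6]`: C6-H7 forms, while C7-H7 and C5-C6 break. In this step, as in every member of its class, a carbon-hydrogen bond forms, a carbon-carbon bond breaks, a carbon-hydrogen bond breaks and a carbon-carbon single bond becomes a double bond; the members are steps that start from one molecule, all from two public data sets and recomputed here. Of a structure only the changing bonds, and which of them have an atom in common, decide on membership; 10 non-hydrogen atoms is the largest member's size.

What is the starting molecule? `C[CH:7](O)[C:5](N)(O)[CH:6]=O` is an open chain of four carbons, with no ring, and all its carbon-carbon bonds are single. C6 stands at one end of the chain as an aldehyde carbon, with a double bond to oxygen and a hydrogen of its own. C5, its neighbour, carries an amino group and a hydroxyl group; its four bonds all run to non-hydrogen atoms, and it bears no hydrogen. C7, on the other side of C5, carries a methyl group, a hydroxyl group and H7.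

Where does H7 end up? It ends up on C6, which has parted from C5. C5, C6, C7 and H7 are the reacting atoms, and at the saddle point they form a ring of four atoms.

What comes out of the one molecule? Two molecules do. C6, with its oxygen and now two hydrogens, is formaldehyde, `C=O`. In `C/[C:7](O)=[C:5](/N)O`, C5-C7 rises to a double bond; C7 now bears a methyl group and a hydroxyl group, and C5 an amino group and a hydroxyl group.

Geometries from B3LYP-D3(BJ)/def2-SVP; on them electronic energies in the gas phase, barriers from the minimum at the reactant end of the path.

The barrier of this step: 43.5 kcal/mol at B3LYP/def2-SVP; 43.2 kcal/mol at B3LYP-D3(BJ)/def2-SVP; the move, -0.3 kcal/mol. Its class, 309 steps computed alike, has a median of -0.2 kcal/mol for that change, with eight of ten from -0.6 kcal/mol to +0.3 kcal/mol: this step lies inside that span. In the median the class hardly moves, by -0.2 kcal/mol: what matters is the allowance; what carries over to a next step computed alike is the barrier at B3LYP/def2-SVP plus the class's median, with an allowance of 0.5 kcal/mol, as an estimate of the barrier at B3LYP-D3(BJ)/def2-SVP: in the class itself that held for eight of ten or more of the steps. With nothing added this step's barrier at B3LYP/def2-SVP lies 0.3 kcal/mol from the one at B3LYP-D3(BJ)/def2-SVP; the class's median brings it to 43.3 kcal/mol, which is 0.1 kcal/mol off: within the allowance. This step belongs to the 309 steps counted.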